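Start with the bonds, by their atom labels: what has to be made and what has to give way in `COC[C:7]#[N+:3][S-:4].FC(F)(F)[C:2]#[CH:5]>>COC[c:7]1[n:3][s:4][c:2](C(F)(F)F)[cH:5]1`? As drawn, from left to right, this step is a 1,3-dipolar cycloaddition of a nitrile sulfide to an alkyne.

Two bonds have to be made, C7-C5 and S4-C2, and you will find neither on the left. No bond is marked as breaking outright; what gives way is bond order, in C7-N3 and in C5-C2. Now the partners. The nitrile sulfide `COC[C:7]#[N+:3][S-:4]` is an open chain: a methoxy group on a methylene carbon, that methylene on C7, C7 joined by a triple bond to N3, and N3 joined by a single bond to the terminal S4. N3 carries the formal plus charge and S4 the formal minus charge. What does C7 hold? The methoxymethyl group, and no hydrogen. The alkyne `[CH:5]#[C:2]C(F)(F)F` has the triple bond C5-C2, with one hydrogen on C5 and the trifluoromethyl group on C2. Which end meets which? Read the labels: C7 of the nitrile sulfide bonds to the hydrogen-bearing C5, and the terminal sulfur S4 bonds to C2, the carbon with the trifluoromethyl group. The bond between nitrogen and sulfur stands on both sides. What is new in `COC[c:7]1[cH:5][c:2](C(F)(F)F)[s:4][n:3]1`? A ring of five atoms, closed by C7-C5 and S4-C2, with no formal charge on N3 or S4. C7 keeps the methoxymethyl group, C2 the trifluoromethyl group and C5 its hydrogen. C7-N3 and C5-C2, each a triple bond on the left, are now bonds of that ring.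

Counted from the complex of the two partners: electronic energies, gas phase, geometries from B3LYP-D3(BJ)/def2-SVP throughout. The two molecules first bind to a complex that lies 6.9 kcal/mol below them at B3LYP-D3(BJ)/def2-SVP; from the separated molecules the saddle point stands at 1.0 kcal/mol: the barriers here count from the complex, where the climb starts. One caution: in a basis of this size each partner borrows the other's basis functions once the two are close, which lowers the complex and the transition state by a few kcal/mol against the separated molecules (basis-set superposition). At B3LYP-D3(BJ)/def2-SVP this step's barrier is 7.9 kcal/mol, at ωB97M-V/def2-TZVP 9.3 kcal/mol: a move by +1.4 kcal/mol. That move has a median of +2.1 kcal/mol in its class (363 steps computed alike) and runs from +0.8 kcal/mol to +3.1 kcal/mol in eight of ten: this step lies inside that span. A next step of this class computed alike: its barrier at B3LYP-D3(BJ)/def2-SVP plus the class's median, give or take 1.3 kcal/mol, is what to expect at ωB97M-V/def2-TZVP: it held in eight of ten or more of these steps. For this step too the sum came within the allowance: 10.0 kcal/mol, 0.7 kcal/mol from its barrier at ωB97M-V/def2-TZVP; taken as it is, the barrier at B3LYP-D3(BJ)/def2-SVP misses that at ωB97M-V/def2-TZVP by 1.4 kcal/mol; this step is one of the 363 steps counted.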